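What has to happen to the bonds in `COC(=O)[C:2]([C:8](C1CCC1)=[CH2:6])=[N+:3]=[N-:1]>>COC(=O)[C:2]1=[C:8](C2CCC2)[CH2:6][N:1]=[N:3]1`, and how high is the barrier of this step?

The one new bond to make is C6-N1, and in the same step C6-C8 and C2-N3 drop to single bonds and C8-C2 rises to a double bond. The step drawn here, read from left to right, is a 1,5-electrocyclisation of a vinyldiazo compound to a 3H-pyrazole. The reactant is a methyl ester whose C2 carries the carbonyl carbon, the diazo group and the alkene carbon C8. In the diazo group, N3 is the central atom with the formal positive charge, and N1 is the terminal atom with the formal negative charge. C8 bears a cyclobutyl group and is joined by a double bond to C6, a methylene end. N1 and C6 stand at the two ends of an open chain of five atoms: N1, N3, C2, C8, C6. Joining those ends gives the product's new five-membered ring. C6 now bears N1, C8 and two hydrogens, and the formal charges on N1 and N3 are gone.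

On geometries from B3LYP-D3(BJ)/def2-SVP throughout: electronic energies in the gas phase, with barriers from the reactant at its lowest located minimum. Between B3LYP-D3(BJ)/def2-SVP and B3LYP-D3(BJ)/def2-TZVP this step's barrier moves by +0.1 kcal/mol: from 26.4 kcal/mol to 26.5 kcal/mol. Among the 65 steps of its class computed alike the median move is +0.1 kcal/mol; between -0.6 kcal/mol and +0.3 kcal/mol lie eight of ten: this step lies inside that span. In the median the class hardly moves, by +0.1 kcal/mol: what matters is the allowance; take the barrier at B3LYP-D3(BJ)/def2-SVP of a next step computed alike and add the median of its class; the barrier at B3LYP-D3(BJ)/def2-TZVP should lie within 0.7 kcal/mol of that: it held in eight of ten or more of these steps. Two distances for this step: 0.1 kcal/mol between its barriers at B3LYP-D3(BJ)/def2-SVP and at B3LYP-D3(BJ)/def2-TZVP as they stand, 0.0 kcal/mol once the median is added (26.5 kcal/mol): the latter is within the allowance. This step is itself among the 65 steps counted.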